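We have a nitrophenyl ring at one end of this chain and a methoxy group at the other, and the drawing tells us where each one sits: `CO[C:2](=[CH2:6])[O:5][CH2:8]/[CH:9]=[CH:3]/c1ccc([N+](=O)[O-])cc1>>CO[C:2]([CH2:6][C@@H:3](c1ccc([N+](=O)[O-])cc1)[CH:9]=[CH2:8])=[O:5]`. On the left, C2 carries the methoxy group, O5 and, through a double bond, the methylene end C6. O5 is joined to C8, C8 is joined to C9, and C9 is double-bonded to C3. The nitrophenyl ring stands directly on C3, and the methoxy group stands on C2, next to O5 and C6.

Now we read across the arrow. On the right we see that C6-C3 forms and O5-C8 breaks. We also see that C2-O5 rises to a double bond, C8-C9 rises to a double bond, C6-C2 drops to a single bond and C9-C3 drops to a single bond. As drawn, from left to right, this step is a Claisen-type [3,3]-sigmatropic rearrangement of an allyl vinyl or allyl aryl ether, sulfide or amine. The calculation places the reacting atoms in a ring of six atoms, and at the saddle point that ring is a chair.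

Three questions go on the board. How high does this saddle point stand? From which starting point do we count it? And how far does the number move when we keep the geometries and change the level?

Let us fix the ground rules for every number that comes. Unless the sentence names something else, read every energy as electronic energy at ωB97M-V/def2-TZVP on geometries from B3LYP-D3(BJ)/def2-SVP in the gas phase and every barrier as measured from the reactant at its lowest located minimum. For the height of the saddle point, the calculation gives a barrier of 24.5 kcal/mol at ωB97M-V/def2-TZVP//B3LYP-D3(BJ)/def2-SVP in the gas phase, in electronic energy, above the reactant at its lowest located minimum.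

Now the starting point. The path down from the saddle point ends in a minimum of its own at the reactant end, and we can count from there as well. Here the same saddle point has a barrier of 21.6 kcal/mol at ωB97M-V/def2-TZVP//B3LYP-D3(BJ)/def2-SVP in the gas phase, in electronic energy, above the minimum at the reactant end of the path.

Next comes the level, on the same geometries. The barrier in electronic energy above the reactant at its lowest located minimum in the gas phase, always with the saddle point and the minima on both sides as optimised at B3LYP-D3(BJ)/def2-SVP, comes to 19.2 kcal/mol at B3LYP-D3(BJ)/def2-SVP, 25.2 kcal/mol at M06-2X/6-31G(d), 22.6 kcal/mol at PBE0-D3(BJ)/def2-SVP, 24.7 kcal/mol at ωB97X-D/def2-TZVP and 24.5 kcal/mol at ωB97M-V/def2-TZVP. How far does each level sit from the one that gave us the geometries? We take the shifts one at a time. First on the board, with B3LYP-D3(BJ)/def2-SVP as the reference, M06-2X/6-31G(d)//B3LYP-D3(BJ)/def2-SVP gives a barrier, counted from the reactant at its lowest located minimum, that is 6.0 kcal/mol higher, in electronic energy in the gas phase. Beside it, with B3LYP-D3(BJ)/def2-SVP as the reference, PBE0-D3(BJ)/def2-SVP//B3LYP-D3(BJ)/def2-SVP gives a barrier, counted from the reactant at its lowest located minimum, that is 3.4 kcal/mol higher, in electronic energy in the gas phase. Third on the board, with B3LYP-D3(BJ)/def2-SVP as the reference, ωB97X-D/def2-TZVP//B3LYP-D3(BJ)/def2-SVP gives a barrier, counted from the reactant at its lowest located minimum, that is 5.5 kcal/mol higher, in electronic energy in the gas phase.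

Where does the step lead? The arrow ends at `[CH2:8]=[CH:9][C@@H:3]([CH2:6][C:2](=[O:5])OC)c1ccc([N+](=O)[O-])cc1`, where C3 carries the nitrophenyl ring, C6 and C9, and C2 now belongs to an ester group. We find a -35.6 kcal/mol reaction energy at ωB97M-V/def2-TZVP//B3LYP-D3(BJ)/def2-SVP in the gas phase, in electronic energy, between the minima at the two ends of the path. We also find a -33.1 kcal/mol reaction energy at B3LYP-D3(BJ)/def2-SVP in the gas phase, in electronic energy, between the minima at the two ends of the path.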